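Look at the two molecules on the board. In `C[S:7]Cc1ccccc1F`, S7 carries a methyl group and a benzyl group, and the ring of that benzyl group has a fluorine on the carbon next to the one bearing the methylene. In `COC(=O)[CH2:9][Cl:8]`, C9 is a methylene with Cl8 on one side and the ester group on the other. What does the drawn step do to them? Here it is: `C[S:7]Cc1ccccc1F.COC(=O)[CH2:9][Cl:8]>>COC(=O)[CH2:9][S@@+:7](C)Cc1ccccc1F.[Cl-:8]`. S7-C9 forms and C9-Cl8 breaks. S7 ends up with three carbon groups and a positive formal charge, and Cl8 leaves as chloride with a negative one. The ester group and the fluorinated ring stay as they were drawn. The step drawn here, read from left to right, is a bimolecular alkylation of a sulfide by an alkyl halide to a sulfonium salt.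

Now the questions for today. How high is the saddle point between these two ends? When somebody says "the barrier", which number do they mean? What happens to that number as you pass from one kind of energy to the next?

Let us fix the footing before any number: barriers are counted from the separated molecules; unless something else is named they are given in electronic energy, in a conductor-like polarizable continuum model of acetonitrile, at ωB97M-V/def2-TZVP//B3LYP-D3(BJ)/ma-def2-SVP (with p functions on hydrogen); the geometries were optimised in that medium too. On that footing the calculation gives a barrier of 20.1 kcal/mol in electronic energy above the separated molecules at ωB97M-V/def2-TZVP//B3LYP-D3(BJ)/ma-def2-SVP (with p functions on hydrogen) in a conductor-like polarizable continuum model of acetonitrile.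

What happens once the molecules are allowed to vibrate? Zero-point energy comes in here, and you read a barrier of 20.5 kcal/mol in electronic energy with zero-point energy above the separated molecules at ωB97M-V/def2-TZVP//B3LYP-D3(BJ)/ma-def2-SVP (with p functions on hydrogen) in a conductor-like polarizable continuum model of acetonitrile. Going from electronic energy to electronic energy with zero-point energy at B3LYP-D3(BJ)/ma-def2-SVP (with p functions on hydrogen) in a conductor-like polarizable continuum model of acetonitrile moves the barrier, counted from the separated molecules, by 0.4 kcal/mol, which counts as about the same.

Enthalpy is the next kind, and for it you write down a barrier of 20.7 kcal/mol in enthalpy above the separated molecules at ωB97M-V/def2-TZVP//B3LYP-D3(BJ)/ma-def2-SVP (with p functions on hydrogen) in a conductor-like polarizable continuum model of acetonitrile. Going from electronic energy to enthalpy at B3LYP-D3(BJ)/ma-def2-SVP (with p functions on hydrogen) in a conductor-like polarizable continuum model of acetonitrile moves the barrier, counted from the separated molecules, by 0.6 kcal/mol, which counts as about the same.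

And free energy? Here the calculation has a barrier of 32.5 kcal/mol in free energy (harmonic, 1 atm) above the separated molecules at ωB97M-V/def2-TZVP//B3LYP-D3(BJ)/ma-def2-SVP (with p functions on hydrogen) in a conductor-like polarizable continuum model of acetonitrile. Going from electronic energy to free energy (harmonic, 1 atm) at B3LYP-D3(BJ)/ma-def2-SVP (with p functions on hydrogen) in a conductor-like polarizable continuum model of acetonitrile raises the barrier, counted from the separated molecules, by 12.4 kcal/mol.

Is that the end of it? Two choices remain inside free energy: how soft vibrations are handled, and which standard state you use. Take the soft vibrations. The treatment of low modes after Grimme places the entropy of each vibration between that of a harmonic oscillator and that of a free rotor, closer to the rotor the softer the vibration, and it leaves zero-point energy and enthalpy harmonic. With that treatment the saddle point comes to a barrier of 33.8 kcal/mol in free energy (low modes after Grimme, 1 atm) above the separated molecules at ωB97M-V/def2-TZVP//B3LYP-D3(BJ)/ma-def2-SVP (with p functions on hydrogen) in a conductor-like polarizable continuum model of acetonitrile. Going from electronic energy to free energy (low modes after Grimme, 1 atm) at B3LYP-D3(BJ)/ma-def2-SVP (with p functions on hydrogen) in a conductor-like polarizable continuum model of acetonitrile raises the barrier, counted from the separated molecules, by 13.7 kcal/mol.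

Now the standard state. Keeping the harmonic treatment, you get a barrier of 30.6 kcal/mol in free energy (harmonic, 1 M) above the separated molecules at ωB97M-V/def2-TZVP//B3LYP-D3(BJ)/ma-def2-SVP (with p functions on hydrogen) in a conductor-like polarizable continuum model of acetonitrile. Keeping low modes after Grimme, you get a barrier of 31.9 kcal/mol in free energy (low modes after Grimme, 1 M) above the separated molecules at ωB97M-V/def2-TZVP//B3LYP-D3(BJ)/ma-def2-SVP (with p functions on hydrogen) in a conductor-like polarizable continuum model of acetonitrile.

And where does the step lead?

The step has a reaction energy in electronic energy between the minima at the two ends of the path at B3LYP-D3(BJ)/ma-def2-SVP (with p functions on hydrogen) in a conductor-like polarizable continuum model of acetonitrile that comes to -6.6 kcal/mol.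

The step shows a reaction energy in electronic energy between the minima at the two ends of the path at ωB97M-V/def2-TZVP//B3LYP-D3(BJ)/ma-def2-SVP (with p functions on hydrogen) in a conductor-like polarizable continuum model of acetonitrile that comes to -2.0 kcal/mol.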